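Start with what sits at the atoms that react, and keep the drawing in front of you: `C[C:3]1(C)[C:6](=O)[O:8][C@H:1]1C1CCC1>>C[C:3](C)=[CH:1]C1CCC1.O=[C:6]=[O:8]`. The step drawn here, read from left to right, is a loss of carbon dioxide from a beta-lactone ([2+2] cycloreversion to an alkene). What stands on the left? A single molecule, the beta-lactone, whose four-membered ring is closed by C1, O8, C6 and C3. What do you find on those ring atoms? C3 carries two methyl groups. C1 carries one hydrogen and a cyclobutyl group, and it is drawn with defined stereochemistry. C6 is the carbonyl carbon: besides O8, it holds a doubly bonded oxygen. And the right side? You see two molecules. One is an alkene, `C[C:3](C)=[CH:1]C1CCC1`, with two methyl groups at one end of its double bond and a hydrogen and a cyclobutyl group at the other. The second is carbon dioxide, `O=[C:6]=[O:8]`, in which C6 stands between O8 and the other oxygen. Which bonds are gone? C3-C6 breaks, and C1-O8 breaks. What is new on the product side? C3-C1 and O8-C6 are single bonds on the left, and each rises to a double bond on the right. A reaction energy is the difference between the separate, relaxed molecules of the two sides; both levels are run on one set of geometries, from B3LYP-D3(BJ)/def2-SVP; the energies are electronic, in the gas phase. The reaction energy of this step is -13.6 kcal/mol at B3LYP/def2-SVP, -8.3 kcal/mol at B3LYP-D3(BJ)/def2-SVP; the shift is +5.3 kcal/mol. Among the 172 steps counted for this class, shifts run from +3.4 kcal/mol to +4.8 kcal/mol in eight cases of ten, with a median of +4.2 kcal/mol; this step, one of those counted, lies over that span. As to a further step of the class, the reaction energy at B3LYP-D3(BJ)/def2-SVP is estimated as the one at B3LYP/def2-SVP plus 4.2 kcal/mol, with a margin of 0.8 kcal/mol, that span's farthest reach from its median; the margin tells how well the one level can stand in for the other in this class, not how accurate either is. For this step the rule yields -13.6 kcal/mol plus 4.2 kcal/mol, that is -9.4 kcal/mol; at B3LYP-D3(BJ)/def2-SVP the calculation gives -8.3 kcal/mol; the difference, 1.1 kcal/mol, is outside the margin.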